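Notes to self on this one, forecast first, calculation second. The forecaster could see the structures, the bonds that change, the level, the medium and what was asked. It could see no number of the calculation, so every energy and length below was hidden from it.

The reaction as drawn: `C[C:3]#[N+:4][S-:8].C[C:1](C)=[CH:6]c1ncco1>>C[C:3]1=[N:4][S:8][C:1](C)(C)[C@@H:6]1c1ncco1`.

The step drawn here, read from left to right, is a 1,3-dipolar cycloaddition of a nitrile sulfide to an alkene.

Partner A is `C[C:3]#[N+:4][S-:8]`, which bears C3, N4 and S8, and partner B is `C[C:1](C)=[CH:6]c1ncco1`, which bears C1 and C6.

Reading the drawing: in partner A a chain runs from C3, which carries a methyl group, through N4 to S8. C3 and N4 share a triple bond, N4 has the positive charge and S8 the negative one. Partner B has a double bond between C1 and C6. C1 carries two methyl groups, and C6 carries one hydrogen and the oxazole ring. Two bonds form, C3-C6 and S8-C1. C6-C1 drops to a single bond, and C3-N4 is drawn as a double bond on the right-hand side. The product is a five-membered ring.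

What can be reasoned from that alone? The forecaster reasoned that the two methyl groups on C1 would push electron density toward C6, and that the oxazole ring on C6 could accept some of it. C6 should then be the end most ready to bond to the electrophilic C3, so C3-C6 should be well advanced at the transition state. The forecaster reasoned that S8 would have to bond to the fully substituted C1, and that sulfur bonds start out long. That contact should still stand far from its product length.

For the height, the forecaster thought that partner A was a fragile dipole high in energy. It reasoned that this would keep the intrinsic barrier down. It expected the two methyl groups at C1 and the lost conjugation between the alkene and the oxazole ring to add to the barrier. The donating methyl groups and the conjugating ring should keep it from climbing much. The forecaster concluded that the large release of energy on reaching the ring should put the transition state on the reactant side. Both forming bonds should then still be long at an early saddle point.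

On to the calculation, starting with the energies: what follows is electronic energy at ωB97M-V/def2-TZVP on geometries from B3LYP-D3(BJ)/def2-SVP in the gas phase wherever nothing else is named, with each barrier counted from the separated molecules.

Across the whole step the calculation gives a reaction energy of -46.3 kcal/mol in electronic energy between the separate, relaxed molecules of the two sides at ωB97M-V/def2-TZVP//B3LYP-D3(BJ)/def2-SVP in the gas phase.

Now the climb, beginning with how it is built: the 17.9 kcal/mol of electronic energy to distort partner A, the 11.6 kcal/mol of electronic energy to distort partner B and the electronic interaction energy of -23.3 kcal/mol between them add up to the barrier of 6.2 kcal/mol in electronic energy above the separated molecules at B3LYP-D3(BJ)/def2-SVP in the gas phase. The electronic distortion energy of partner B at B3LYP-D3(BJ)/def2-SVP in the gas phase, 11.6 kcal/mol, is smaller than that of partner A, 17.9 kcal/mol.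

A surrounding continuum changes the picture as well. Going from the gas phase to a conductor-like polarizable continuum model of toluene at B3LYP-D3(BJ)/def2-SVP, in electronic energy, raises the barrier, counted from the separated molecules, by 2.3 kcal/mol, and going from the gas phase to the SMD (solvation model based on density) continuum model of toluene at B3LYP-D3(BJ)/def2-SVP, in electronic energy, raises the barrier, counted from the separated molecules, by 3.9 kcal/mol. Going from the gas phase to a conductor-like polarizable continuum model of acetonitrile at B3LYP-D3(BJ)/def2-SVP, in electronic energy, raises the barrier, counted from the separated molecules, by 4.6 kcal/mol, and going from the gas phase to the SMD (solvation model based on density) continuum model of acetonitrile at B3LYP-D3(BJ)/def2-SVP, in electronic energy, raises the barrier, counted from the separated molecules, by 5.5 kcal/mol.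

That leaves the height of the saddle point itself: the barrier in electronic energy above the separated molecules in the gas phase, always with the saddle point and the minima on both sides as optimised at B3LYP-D3(BJ)/def2-SVP, comes to 6.2 kcal/mol at B3LYP-D3(BJ)/def2-SVP, 7.1 kcal/mol at B3LYP-D3(BJ)/6-31G(d), 10.3 kcal/mol at M06-2X/6-311+G(d,p), 10.5 kcal/mol at M06-2X/6-31G(d) and 10.3 kcal/mol at ωB97M-V/def2-TZVP. The blind forecast of 14.0 kcal/mol for the barrier in electronic energy above the separated molecules at ωB97M-V/def2-TZVP//B3LYP-D3(BJ)/def2-SVP in the gas phase was 3.7 kcal/mol too high.

Next, the geometry. The optimised saddle point has a single imaginary frequency of 396i cm-1. It shows C3-C6 measuring 2.24 Å at the transition state, on the way to C3-C6 measuring 1.53 Å at the product end of the path. The blind forecast of 2.18 Å for C3-C6 at the transition state was 0.06 Å too short, which counts as a hit. The sulfur end shows S8-C1 measuring 2.60 Å, on the way to S8-C1 measuring 1.88 Å at the product end of the path. The blind forecast of 2.74 Å for S8-C1 at the transition state was 0.14 Å too long, which counts as a hit.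

What does the motion over the saddle point look like? Of the stretching of the two forming bonds in the imaginary mode, C3-C6 makes up 74%, and of the stretching of the two forming bonds in the imaginary mode, S8-C1 makes up 26%.

How far have the bonds come? For this question, the bond orders are of Wiberg's kind, in the IAO basis and the charges are IAO charges, at B3LYP-D3(BJ)/def2-SVP. The forming pair has a C3-C6 bond order of 0.29 at the transition state and an S8-C1 bond order of 0.32. The two multiple bonds of the drawing have a C3-N4 bond order of 2.19 and a C6-C1 bond order of 1.45. C3-C6 stands at 30% of its change in bond order, and S8-C1 stands at 34% of its change in bond order. On average the two forming bonds stand at 32% of their change in bond order. S8-C1 and C3-C6 are about equally far along at the transition state. Along the path the bonds change in one stage. The blind forecast that the transition state would be early holds: the saddle point is early.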